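All right, let us put this on the board and take it slowly: `O=C(C(F)(F)F)[c:4]1nc[cH:2][n:6][n:9]1.CCOC(=O)C[C:8]#[CH:5]>>CCOC(=O)C[c:8]1[cH:2]cn[c:4](C(=O)C(F)(F)F)[cH:5]1.[N:6]#[N:9]`

We begin with the six-membered ring on the left. C4 carries a carbonyl group, and that carbonyl group bears a trifluoromethyl group. C4 is bonded to N9, N9 to N6, and N6 to C2, which carries a hydrogen. C4 and C2 therefore stand opposite each other across the ring, with the two adjacent nitrogens on one side and a ring nitrogen and a ring carbon on the other. On the alkyne, C5 is the terminal carbon with its hydrogen, and C8 carries a methylene group attached to the ester group.

Now we read across the arrow. C4-C5 and C2-C8 are new bonds, and C4-N9 and N6-C2 are lost, so two bonds form, two break, and N9 and N6 leave as dinitrogen. As drawn, from left to right, this step is a Diels-Alder reaction of a triazine or pyridazine with an alkyne in which dinitrogen leaves in the same kinetic step. From the saddle point the path followed at this level leads down to the aromatic ring and dinitrogen and passes the bicyclic adduct's geometry without stopping at a minimum.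

What we want from this saddle point is a height. How high is it? From where do we count? How does the number respond when the same structures go to another level?

We need a convention before any energy: here the level is ωB97M-V/def2-TZVP//B3LYP-D3(BJ)/def2-SVP in the gas phase, energies are told in electronic energy and a barrier is measured from the separated molecules, save where something else is named. The calculation gives a barrier that comes to 18.5 kcal/mol in electronic energy above the separated molecules at ωB97M-V/def2-TZVP//B3LYP-D3(BJ)/def2-SVP in the gas phase.

What if we start the count from the complex that the two partners form? Then we are looking at a barrier that comes to 26.9 kcal/mol in electronic energy above the complex of the two partners at ωB97M-V/def2-TZVP//B3LYP-D3(BJ)/def2-SVP in the gas phase. How far apart do the two zeros lie on the level of the geometries themselves? Counted from the complex of the two partners the barrier in electronic energy at B3LYP-D3(BJ)/def2-SVP in the gas phase is 11.4 kcal/mol higher than counted from the separated molecules. The depth of the complex is no sharp number here: in a double-zeta basis close partners borrow each other's basis functions, and that lowers both the complex and the transition state by a few kcal/mol against the separated molecules.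

Now we leave the two zeros and return to the separated molecules. We hold every structure still and change only the energy evaluation. What does each level give? Keeping the structures of the saddle point and of the minima on both sides as B3LYP-D3(BJ)/def2-SVP gave them, the barrier in electronic energy above the separated molecules in the gas phase is 13.8 kcal/mol at B3LYP-D3(BJ)/def2-SVP, 17.8 kcal/mol at B3LYP-D3(BJ)/def2-TZVP, 17.4 kcal/mol at M06-2X/6-311+G(d,p), 16.0 kcal/mol at M06-2X/6-31G(d) and 18.5 kcal/mol at ωB97M-V/def2-TZVP.

We can also take the shifts one at a time. For the first, set against B3LYP-D3(BJ)/def2-SVP, B3LYP-D3(BJ)/def2-TZVP//B3LYP-D3(BJ)/def2-SVP raises the barrier, counted from the separated molecules, by 4.0 kcal/mol; both barriers are in electronic energy in the gas phase. For the second, set against B3LYP-D3(BJ)/def2-SVP, M06-2X/6-311+G(d,p)//B3LYP-D3(BJ)/def2-SVP raises the barrier, counted from the separated molecules, by 3.6 kcal/mol; both barriers are in electronic energy in the gas phase. For the third, set against B3LYP-D3(BJ)/def2-SVP, M06-2X/6-31G(d)//B3LYP-D3(BJ)/def2-SVP raises the barrier, counted from the separated molecules, by 2.2 kcal/mol; both barriers are in electronic energy in the gas phase.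

Where does the step lead? We find a reaction energy that comes to -104.2 kcal/mol in electronic energy between the minima at the two ends of the path at ωB97M-V/def2-TZVP//B3LYP-D3(BJ)/def2-SVP in the gas phase. The path has a reaction energy that comes to -101.3 kcal/mol in electronic energy between the minima at the two ends of the path at B3LYP-D3(BJ)/def2-SVP in the gas phase.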